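Groups at the reacting atoms, straight off the drawing: in `Fc1ccc([C:5]#[N+:9][O-:1])cc1`, C5 carries a fluorophenyl ring with the fluorine para to C5, and C5 is bonded on to N9 and then the terminal O1; in `C[C:7](Br)=[CH2:4]`, C7 carries a bromine and a methyl group, and C4 is a methylene end. Product side: `C[C@:7]1(Br)[O:1][N:9]=[C:5](c2ccc(F)cc2)[CH2:4]1`.

The step drawn here, read from left to right, is a 1,3-dipolar cycloaddition of a nitrile oxide to an alkene.

Left side, two molecules: the nitrile oxide, with a formal plus on N9 and a formal minus on O1, and a neutral alkene with bromine on its inner carbon. Right side, one neutral molecule, with both formal charges gone. Its five-membered ring runs O1, N9, C5, C4, C7 and back to O1, with the fluorophenyl ring hanging off C5. New on the product side: C5-C4 and O1-C7. No bond breaks as drawn; what goes is multiple-bond character. C4-C7 drops to a single bond, and C5-N9, triple on the left, is drawn double on the right. C7 ends up bearing oxygen and bromine on the same carbon, and it is drawn as a stereocentre with one defined configuration.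

Each reaction energy is taken between the separate, relaxed molecules of the two sides; only the level of the energy changes: the geometries are those of B3LYP-D3(BJ)/def2-SVP; the energies are electronic, in the gas phase. At M06-2X/def2-TZVP this step's reaction energy is -49.5 kcal/mol; at ωB97M-V/def2-TZVP it is -53.9 kcal/mol; the shift is -4.4 kcal/mol. For this class (1,539 counted steps), shifts run from -5.1 kcal/mol to -3.3 kcal/mol in eight cases of ten, with a median of -4.3 kcal/mol; this step, one of those counted, lies inside that span. For a further step in this class, its reaction energy at M06-2X/def2-TZVP less 4.3 kcal/mol stands for the one at ωB97M-V/def2-TZVP, allowing 1.0 kcal/mol, that span's farthest reach from its median; such a margin covers the move from one level to the other and says nothing of the error left at the second. On this step: -49.5 kcal/mol less 4.3 kcal/mol gives -53.8 kcal/mol, where ωB97M-V/def2-TZVP gives -53.9 kcal/mol, 0.1 kcal/mol away, inside the margin.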